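`C/[N+:4]([CH2-:1])=[CH:6]\c1ccc(F)cc1.Cl[C:9]#[CH:3]`

Take the bonds C6-C3 and C1-C9 and look for them in `C/[N+:4]([CH2-:1])=[CH:6]\c1ccc(F)cc1.Cl[C:9]#[CH:3]>>C[N:4]1[CH2:1][C:9](Cl)=[CH:3][C@@H:6]1c1ccc(F)cc1`: where do they stand? As drawn, from left to right, this step is a 1,3-dipolar cycloaddition of an azomethine ylide to an alkyne. On the left you find neither of them; on the right you find both, and no bond breaks. What are the two molecules on the left? The first is the ylide: N4 carries a methyl group and a formal positive charge, has a single bond to C1, a methylene end with a formal negative charge, and has a double bond to C6, which holds one hydrogen and a para-fluorophenyl group. The second is chloroacetylene, with the chlorine on C9, a hydrogen on C3 and a triple bond between those two carbons. And on the right? You have one neutral molecule, built on a five-membered ring of N4, C1, C9, C3 and C6. C6-N4 drops to a single bond, and C3-C9 is now a double bond. Which end meets which? C9, the carbon with the chlorine, meets the methylene end C1, while C3, the carbon with the hydrogen, meets C6, the carbon with the para-fluorophenyl group. C6 is now a stereocentre, and its configuration is drawn. The geometries come from B3LYP-D3(BJ)/def2-SVP and stay the same at both levels; reaction energies are differences between the separate, relaxed molecules of the two sides; the energies are electronic, in the gas phase. This step's reaction energy reads -91.7 kcal/mol at B3LYP-D3(BJ)/def2-SVP and -85.3 kcal/mol at B3LYP-D3(BJ)/def2-TZVP; that is a shift of +6.4 kcal/mol. In this class, with 482 steps counted, shifts run from +5.8 kcal/mol to +8.2 kcal/mol in eight cases of ten, with a median of +7.2 kcal/mol; this step is among those counted and lies inside that span. With a further step of this class in hand, the estimate of the reaction energy at B3LYP-D3(BJ)/def2-TZVP is the value at B3LYP-D3(BJ)/def2-SVP plus 7.2 kcal/mol, with a margin of 1.4 kcal/mol, as far as that span reaches from the median; the margin is on the shift between the two levels alone, not on how accurate either level is. Applied to this step, the rule turns -91.7 kcal/mol into -84.5 kcal/mol (plus 7.2 kcal/mol); the value computed at B3LYP-D3(BJ)/def2-TZVP is -85.3 kcal/mol; the two values lie 0.8 kcal/mol apart, inside the margin. B3LYP-D3(BJ)/def2-TZVP puts this step's reaction energy too high: on the same geometries ωB97M-V/def2-TZVP gives -97.3 kcal/mol.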